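`C[C:1](C)=[C:3](C)C.N[CH2:5][NH2:2]`

What is the barrier of this double hydrogen transfer at two levels of theory, and what do I allow for on a next step of its kind?

Let us begin with the groups on the reacting atoms: two methyl groups sit on each of C1 and C3, and C5 carries N2 and a further amino group, as the drawing has it: `C[C:1](C)=[C:3](C)C.N[CH2:5][NH2:2]>>[H]/[N:2]=[CH:5]/N.C[CH:1](C)[CH:3](C)C`. The steps of one class all share one pattern of changing bonds between the same elements; in this step two carbon-hydrogen bonds form, a carbon-hydrogen bond breaks, a hydrogen-nitrogen bond breaks, a carbon-nitrogen single bond becomes a double bond and a carbon-carbon double bond becomes a single bond; the members are steps that start from two molecules, taken from a public data set and computed anew. In the steps of one class the same bonds change and the same ones share an atom; the members have at most 10 non-hydrogen atoms.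

The alkene `C[C:1](C)=[C:3](C)C` is tetramethylethylene, and neither C1 nor C3 bears a hydrogen. The second molecule, `N[CH2:5][NH2:2]`, is methanediamine: C5 bears H5 and one further hydrogen, and N2 bears H2 and one further hydrogen. Both hydrogens that change partners come from this molecule, and both end on the alkene. C5-H5 breaks and H5-C1 forms; N2-H2 breaks and H2-C3 forms. C5-N2 rises to a double bond, and C1-C3 drops to a single bond. At the saddle point the reacting atoms C1, C3, H2, N2, C5 and H5 form a ring of six atoms. New in `[H]/[N:2]=[CH:5]/N`, formamidine, is the double bond between C5 and N2, and new in the alkane `C[CH:1](C)[CH:3](C)C` is one hydrogen on each of C1 and C3.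

Electronic energies in the gas phase, barriers from the separated molecules; both levels on geometries from B3LYP-D3(BJ)/def2-SVP. The barrier of this step: 45.6 kcal/mol at M06-2X/def2-TZVP; 45.8 kcal/mol at ωB97M-V/def2-TZVP; the move, +0.2 kcal/mol. That move has a median of +0.6 kcal/mol in its class (62 steps computed alike) and runs from -0.1 kcal/mol to +1.1 kcal/mol in eight of ten: this step lies inside that span. The class's median move, +0.6 kcal/mol, is smaller than the allowance, so it is the allowance that counts; take the barrier at M06-2X/def2-TZVP of a next step computed alike and add the median of its class; the barrier at ωB97M-V/def2-TZVP should lie within 0.7 kcal/mol of that: it held in eight of ten or more of these steps. This step's own barriers, 45.6 kcal/mol at M06-2X/def2-TZVP and 45.8 kcal/mol at ωB97M-V/def2-TZVP, differ by 0.2 kcal/mol; once the median is added the distance is 0.4 kcal/mol (the sum: 46.2 kcal/mol): within the allowance; for this one step adding the median widens the miss. This step belongs to the 62 steps counted.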